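In the sulfide `C[S:9]c1c(F)c(F)c(F)c(F)c1F`, S9 carries two groups: a methyl group and a six-membered aromatic ring. Every other ring carbon holds a fluorine atom, including the two ring carbons next to the one bonded to S9. The other molecule, `C[C:5](=[O:7])[O:8][OH:4]`, has a chain of two oxygens on its carbonyl carbon. C5 holds a methyl group, a double bond to O7 and a single bond to O8; O8 is joined by a single bond to O4, and O4 ends the chain with H4.

The reaction as drawn is `C[S:9]c1c(F)c(F)c(F)c(F)c1F.C[C:5](=[O:7])[O:8][OH:4]>>C[S@@:9](c1c(F)c(F)c(F)c(F)c1F)=[O:4].C[C:5]([OH:7])=[O:8]`.

As drawn, from left to right, this step is an oxidation of a sulfide or thiophene at sulfur by a peracid.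

The oxygen that reaches sulfur is O4, the end of the chain, and S9-O4 forms. In the peracid, O4 has two bonds, O4-O8 and O4-H4, and both break. The oxygen on S9 therefore carries neither its old oxygen neighbour nor its hydrogen. H4 stays on the acid side of the drawing, moving to the oxygen that was the carbonyl oxygen: H4-O7 forms. Around C5, the two oxygens trade roles. C5-O7 drops to a single bond, and O8-C5 rises to a double bond. The methyl group on C5, the methyl group on S9 and the fluorinated ring all keep their bonds. The sulfoxide `C[S@:9](=[O:4])c1c(F)c(F)c(F)c(F)c1F` is new on one side, with O4 drawn doubly bonded to S9 and a defined configuration drawn at S9. Acetic acid, `C[C:5](=[O:8])[OH:7]`, is new on the other, with H4 as its acid hydrogen on O7.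

Electronic energies in the gas phase, barriers from the separated molecules; both levels on geometries from B3LYP-D3(BJ)/def2-SVP.

The barrier of this step: 10.6 kcal/mol at B3LYP-D3(BJ)/def2-SVP; 20.6 kcal/mol at ωB97M-V/def2-TZVP; the move, +10.0 kcal/mol.

The 68 steps of its class computed alike show +10.6 kcal/mol in the median for that change, eight of ten between +9.8 kcal/mol and +12.3 kcal/mol: this step lies inside that span.

The barrier at B3LYP-D3(BJ)/def2-SVP with the class's median added came within 1.7 kcal/mol of the barrier at ωB97M-V/def2-TZVP in eight of ten or more of these steps: allow for as much on a next step of the class.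

For this step the sum is 21.2 kcal/mol and the barrier at ωB97M-V/def2-TZVP 20.6 kcal/mol: 0.6 kcal/mol apart, within the allowance; with nothing added the two barriers lie 10.0 kcal/mol apart; this step is one of the 68 steps counted.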